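On seeing the two structures, the forecaster thought of an ethyl group that would slide from nitrogen to carbon while a small ring comes apart. The starting material is `C[CH2:7][N:2]1[CH2:1][C@H:8]1CO`, a three-membered ring made of N2, C1 and C8. N2 carries the ethyl group through C7, and C8 carries the hydroxymethyl group. The product is `C=N[C@H](CC)CO`, an open chain. With the labels on the reacting atoms the change reads `C[CH2:7][N:2]1[CH2:1][C@H:8]1CO>>C[CH2:7][C@H:8](CO)[N:2]=[CH2:1]`. Read off the drawings, the ring bond C1-C8 breaks, the bond C7-N2 breaks, and C7-C8 forms as a new bond. N2-C1 rises to a double bond. C8 ends up bearing the ethyl group, the hydroxymethyl group and the nitrogen.

The forecaster reasoned that such a move would be awkward in its geometry. It pictured C7 having to travel from its place on N2 into bonding reach of C8 while the ring was still opening. The forecaster argued that the framework of the ethyl group would offer no orbital help for a smooth shift. It thought that the hydroxymethyl group would do only a weak job of supporting C8 as that carbon ran short of electrons. The lone pair on nitrogen was expected to push into the new double bond while also letting go of its alkyl group. Opening the ring and making the imine should help somewhat, in the forecaster's view. The forecaster concluded that the barrier would still be very large for a ring opening.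

For the geometry at the top of the hill, the forecaster assumed that bond breaking would run ahead and that the migrating group would trail. It expected the ring bond between C1 and C8 to be stretched a good way. The new bond from C7 to C8 was expected to be still long. Both distances were thought to stand roughly midway between their starting and final values, so the forecaster judged that the transition state would be central.

Now to what the calculation finds. At the saddle point the reacting atoms form a ring of four atoms: C7, N2, C1 and C8. The question that comes up at once is how high the climb is. A word on conventions: the level is B3LYP-D3(BJ)/def2-SVP in the gas phase and the energies are given in electronic energy, unless something else is named; a barrier is counted from the minimum at the reactant end of the path. For this step the computed path has a barrier of 96.1 kcal/mol in electronic energy above the minimum at the reactant end of the path at B3LYP-D3(BJ)/def2-SVP in the gas phase. Set against that number, the blind forecast of 68.0 kcal/mol for the barrier in electronic energy above the minimum at the reactant end of the path at B3LYP-D3(BJ)/def2-SVP in the gas phase lies 28.1 kcal/mol under the calculated value. The other side of the hill ends with a -11.8 kcal/mol reaction energy in electronic energy between the minima at the two ends of the path at B3LYP-D3(BJ)/def2-SVP in the gas phase.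

Next the distances, starting with the bond that the ethyl group makes. The optimised saddle point has C7-C8 at 1.93 Å at the transition state, and the finished bond shows C7-C8 at 1.54 Å at the product end of the path. The blind forecast of 2.20 Å for C7-C8 at the transition state is 0.27 Å longer than the calculated value.

The ring bond is the next one to look at. The path starts with C1-C8 at 1.49 Å at the reactant end of the path, and the saddle point shows C1-C8 at 1.51 Å at the transition state. On this distance, the forecast of 2.10 Å for C1-C8 is 0.59 Å longer than the calculated value. The bond from the ethyl group to nitrogen starts with C7-N2 at 1.46 Å at the reactant end of the path and shows C7-N2 at 2.00 Å at the transition state.

How far has each bond come in terms of bonding, not only distance? Here bond orders are Wiberg bond orders in the IAO basis and charges are IAO charges. In these terms C7-N2 stands at 62% of its change in bond order at the transition state, and C7-C8 stands at 50% of its change in bond order. For the ring bond, C1-C8 stands at 9% of its change in bond order. The link between nitrogen and the ring methylene carbon has an N2-C1 bond order of 1.12. As for the sequence, along the path C7-N2 changes before C1-C8, and along the path C7-C8 changes before C1-C8. The forecaster's guess that the migrating group would trail does not hold: it is the breaking of the ring bond that lags. Nitrogen goes from N2 with a charge of -0.28 e at the reactant end of the path to N2 with a charge of -0.42 e at the transition state. The path has a single stage. Over the whole set, the three forming and breaking bonds have made 40% of their change in bond order on average at the transition state. Concerning where the saddle point lies on the path, the blind forecast that the transition state would be central holds: this is a central transition state.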